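`C[BH-:4](C)[N+:8](c1cccc(Cl)c1)=[CH2:3]`

Bonds to settle, read from the drawing: H4-C3 and B4-H4, in `C[BH-:4](C)[N+:8](c1cccc(Cl)c1)=[CH2:3]>>C[B:4](C)[N:8](c1cccc(Cl)c1)[CH3:3]`.

The step drawn here, read from left to right, is a hydride shift from boron to carbon in the Lewis adduct of a borane and an imine. The step starts from the Lewis adduct of the borane and the imine, and the B-N bond stays; the saddle point and the path are computed here for that adduct alone, in the gas phase.

Reactant first. B4 is four-coordinate: it carries two methyl groups, H4 and N8, and the formal negative charge sits on it. N8 has the formal positive charge and three partners: B4, the aromatic ring, and C3, to which it is drawn double. C3 is a methylene end with two hydrogens of its own. The ring is a benzene ring with one chlorine, meta to the ring carbon on N8.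

Now the change. H4 passes from B4 to C3: H4-C3 forms and B4-H4 breaks. C3-N8 drops to a single bond.

The product has no formal charges. B4 is three-coordinate, with its two methyl groups and N8. C3 is now a methyl group on N8, with the former H4 as its third hydrogen. N8 has three single bonds, to B4, C3 and the ring.

As its zero a barrier has the reactant at its lowest located minimum; the geometries are those optimised in the gas phase, and a solvent model enters by single-point energies on them; the level is B3LYP-D3(BJ)/def2-SVP throughout, and the kind of energy is electronic. This step's barrier stands at 24.6 kcal/mol in the gas phase and at 26.6 kcal/mol in a conductor-like polarizable continuum model of acetonitrile, a shift of +2.0 kcal/mol with the change of medium. Looking at all 108 counted steps of this class, the same change of medium shifts the barrier by +2.7 kcal/mol in the median, and by +1.9 kcal/mol to +3.3 kcal/mol in eight of ten; this step belongs to those counted and lies within that span. Where a further step of this class comes in, the estimate of the barrier in the conductor-like model of acetonitrile is the value in the gas phase plus 2.7 kcal/mol, plus or minus 0.8 kcal/mol (so far does the span reach from its median); the margin tells how well the one medium's barrier can stand in for the other's, nothing on the continuum model's accuracy. Worked through for this step, 24.6 kcal/mol plus 2.7 kcal/mol equals 27.3 kcal/mol, and the calculation in the conductor-like model of acetonitrile has 26.6 kcal/mol, and that leaves 0.7 kcal/mol, inside the margin; the barrier in the gas phase, left as it is, lies 2.0 kcal/mol from the value computed in the conductor-like model of acetonitrile.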